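At the reactant end of the path, every bond is still as drawn on the left, and the step leads from one open-chain molecule to one cyclic molecule: `CC(C)(C)O[C:9](/[CH:4]=[CH:1]\[CH:5]=[CH:6]\C)=[C:8]=O>>CC(C)(C)O[C:9]1=[CH:4][CH:1]=[CH:5][C@@H:6](C)[C:8]1=O`. As drawn, from left to right, this step is a six-electron ring closure of a dienylketene to a cyclohexa-2,4-dienone. In the reactant, six carbon atoms form an unbranched chain, C8, C9, C4, C1, C5, C6. The end of the chain at C8 is a ketene unit: C8 carries a double bond to oxygen and a double bond to C9. C9 bears the tert-butoxy group through its oxygen atom and is joined by a single bond to C4. Two carbon-carbon double bonds continue the chain, C4-C1 and C5-C6, with the single bond C1-C5 between them. C4, C1 and C5 each carry one hydrogen. C6, at the other end of the chain, carries one hydrogen and a methyl group. As drawn, C9 and C5 stand cis across the C4-C1 double bond, and the methyl group on C6 stands trans to C1 across the C5-C6 double bond.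

The two ends of the chain are C8 and C6, and the one new sigma bond joins them: C8-C6 forms. No bond is drawn as breaking, and the other five changes are changes of order along the chain. C8-C9 drops to a single bond, and C8 becomes a ketone carbon that keeps its double bond to oxygen. C9-C4 rises to a double bond. C4-C1 drops to a single bond. C1-C5 rises to a double bond. C5-C6 drops to a single bond. No atom enters or leaves, so reactant and product are isomers.

The product is a ring of six carbon atoms, C9, C4, C1, C5, C6, C8, with its two carbon-carbon double bonds at C9-C4 and C1-C5. The tert-butoxy group stays on C9, which now stands in a ring double bond next to the ketone carbon C8. On the other side of C8 lies C6, which carries the methyl group and one hydrogen and is bonded to C5 and C8. C6 is a stereocentre in the product, drawn with one configuration.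

How far a bond has come means the share that it has made of its change in Wiberg bond order between the path's two ends; energies are electronic, at B3LYP-D3(BJ)/def2-SVP, in the gas phase, counted from the minimum at the reactant end of the path. The barrier comes to 2.1 kcal/mol, the reaction energy to -35.6 kcal/mol. The saddle point has C8-C6 at 2.32 Å (bond order 0.21). At the saddle point the forming bond has come 19% of its way; its class, 118 steps computed alike, has a median of 27%, with eight of ten from 25% to 29%: this step lies under the lower end of that span. Of these steps the half with a reaction energy of -28.6 kcal/mol or under has its saddle points at a median of 26%, the other half at 28%: in this class the bonds have come less far at the saddle points of the more downhill steps; this step is of the more downhill half. Its class beside two others computed alike, in the order of their median reaction energies; each gives that median and the median of how far the bonds have come at the saddle points: a 1,3-dipolar cycloaddition of a nitrile imine to an alkyne, 151 steps: -107.7 kcal/mol, 15%; this step's class, 118 steps: -28.6 kcal/mol, 27%; a 1,5-electrocyclisation of a vinyldiazo compound to a 3H-pyrazole, 70 steps: -2.4 kcal/mol, 41%. On a next step of this step's class allow for 2 points to either side of the class's median: eight of ten or more of its steps lie within that; less far the more downhill that next step is. At the more reliable ωB97M-V/def2-TZVP the median reaction energy for the 1,5-electrocyclisation of a vinyldiazo compound to a 3H-pyrazole would be about -9 kcal/mol in place of -2.4 kcal/mol.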